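`[BH3-:6][NH3+:1].FC(F)[C:5](C1CCCC1)=[O:4]>>[BH2:6][NH2:1].FC(F)[C@H:5](C1CCCC1)[OH:4]`

`[BH3-:6][NH3+:1].Fc1c(F)c(F)c([C:5](C(F)F)=[O:4])c(F)c1F>>[BH2:6][NH2:1].Fc1c(F)c(F)c([C@H:5](C(F)F)[OH:4])c(F)c1F`

The two reactions shown share their class: either one, taken from left to right as drawn, is a transfer of two hydrogens from an amine borane to a carbonyl group.

Both reactions have the same amine borane on the left and the same boron-nitrogen molecule on the right, and in both a difluoromethyl group sits on C5. On the left-hand side of each, the amine borane has B6 joined to N1, with three hydrogens on each of these atoms, among them H6 on B6 and H1 on N1. B6 carries a formal negative charge and N1 a formal positive one. Beside the amine borane stands a ketone, with C5 double-bonded to O4. The right-hand side holds two molecules: B6 joined to N1 with two hydrogens on each atom and the formal charges gone, and an alcohol in which C5 bears the former H6 and O4 bears the former H1. The right-hand side has two new bonds, H6-C5 and H1-O4. Two bonds are gone, B6-H6 and H1-N1, and C5-O4 drops to a single bond. The one group that is changed is the other group on C5. In the cyclopentyl member it is a saturated ring of five carbons. In the pentafluorophenyl member it is a six-membered benzene ring with a fluorine on each of its five free carbons. On both sides of each reaction, this group sits directly on C5, an atom whose bonds change, and is attached through one ring carbon.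

The same structures, those optimised in the gas phase, are used in both media; right-hand side less left-hand side, taken between the separate, relaxed molecules of the two sides: that is either member's reaction energy; the reaction energies compared are electronic ones, from the single level B3LYP-D3(BJ)/def2-SVP; reaction energies are ranked with their signs, the more negative being the lower, and not ranked at 1.0 kcal/mol or less apart.

In the gas phase the cyclopentyl member shows a reaction energy of -24.8 kcal/mol, the pentafluorophenyl member one of -29.9 kcal/mol; the difference comes to 5.1 kcal/mol, and the lower value belongs to the pentafluorophenyl member.

The cyclopentyl member has a reaction energy of -19.0 kcal/mol in a conductor-like polarizable continuum model of toluene, the pentafluorophenyl member one of -23.6 kcal/mol; the pentafluorophenyl member's reaction energy is the lower of the two, by 4.6 kcal/mol.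

The difference, the pentafluorophenyl member's reaction energy less the cyclopentyl member's, is itself a reaction energy: that of a formal exchange, the pentafluorophenyl member's reaction run forwards and the cyclopentyl member's run backwards.

On going from the gas phase to the conductor-like model of toluene the reaction energy of the cyclopentyl member shifts by +5.8 kcal/mol, the one of the pentafluorophenyl member by +6.3 kcal/mol; with its sign, the difference is -5.1 kcal/mol before and -4.6 kcal/mol after the change, 0.5 kcal/mol apart.

In this class, where 271 pairs of 249 reactions are counted, 0.4 kcal/mol is the median size of a difference's change, 5.8 kcal/mol that of a reaction energy's shift; in eight pairs out of ten the change is 0.7 kcal/mol or less; for the 198 pairs that can be ranked in the gas phase, the ranking in the conductor-like model of toluene is the same in 190, reversed in none and too close to call in 8; this pair is part of that count.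

If the pair is a new one of this class, the difference in the gas phase serves as the estimate in the conductor-like model of toluene, to within 0.7 kcal/mol eight times out of ten; the lower member stays the lower in 190 of 198 pairs that can be ranked; for a single reaction energy the median shift is 5.8 kcal/mol, two times the difference's 0.4 kcal/mol or more; the counts compare one setting with the other and give no verdict on the continuum model.

This pair's own difference changes by 0.5 kcal/mol between the two settings, within the rule's 0.7 kcal/mol; in the gas phase as in the conductor-like model of toluene, the lower reaction energy belongs to the pentafluorophenyl member.

How often such an estimate holds was counted on some computed cases of the class; for further cases it may hold less often.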